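Notes on this step. The forecaster had the structures, the bonds that change, the level and the medium. It had no number of the calculation: no energy, no length, no bond order.

The reaction as drawn: `COC(=O)[C@@:5]12[C@@](C)(Br)C[C@@H:6]([CH:8]=[CH:9]1)[O:3][C:1]2=O>>COC(=O)[C:5]1=[CH:9][CH:8]=[CH:6]C[C@]1(C)Br.O=[C:1]=[O:3]`. As drawn, from left to right, this step is a retro-Diels-Alder loss of carbon dioxide from the bicyclic adduct of a 2-pyrone and an alkene.

Reading the left side: C5 is a quaternary ring carbon. It carries the ester group and is bonded to C9, to C1 and to the ring carbon bearing the methyl group and the bromine. C1 is the lactone carbonyl carbon, joined through O3 to C6, and this lactone bridge spans C5 and C6. C6 also carries a hydrogen and is bonded to C8 and to the ring methylene. C8 and C9 are the two alkene carbons. The carbocycle has six members: C5, the bromine-bearing carbon, the methylene, C6, C8 and C9.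

Two bonds break, C5-C1 and C6-O3, and the bridge leaves as carbon dioxide. On the drawn right side, C5-C9 and C8-C6 are double bonds and C9-C8 is a single bond between them. The ester group stays on C5, at one end of the new diene. O3-C1 rises to a double bond in the carbon dioxide.

The forecaster reasoned that C6-O3 would be the weaker bond because oxygen would be the better leaving partner and C6 an allylic position. It expected that bond to be stretched further at the transition state. C5-C1 should lag behind since it is a carbon-carbon bond to a quaternary carbon bearing an ester. The forecaster thought that forming carbon dioxide and a conjugated diene should drive the step. It expected release on fragmentation around the ester group and the adjacent carbon to lower the barrier somewhat relative to an unsubstituted parent. The forecaster judged that the strongly exothermic product side should place the transition state early. The forecaster guessed a figure for the barrier and a length for each breaking bond.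

Energies now: energies are given in electronic energy at ωB97X-D/def2-TZVP//B3LYP-D3(BJ)/def2-SVP in the gas phase, unless something else is named, and a barrier is counted from the minimum at the reactant end of the path. The calculation gives a 33.2 kcal/mol barrier in electronic energy above the minimum at the reactant end of the path at ωB97X-D/def2-TZVP//B3LYP-D3(BJ)/def2-SVP in the gas phase. The blind forecast of 33.0 kcal/mol for the barrier in electronic energy above the minimum at the reactant end of the path at ωB97X-D/def2-TZVP//B3LYP-D3(BJ)/def2-SVP in the gas phase came out 0.2 kcal/mol too low, which counts as a hit. For the whole step, the computed path has a reaction energy in electronic energy between the minima at the two ends of the path at ωB97X-D/def2-TZVP//B3LYP-D3(BJ)/def2-SVP in the gas phase that comes to -16.7 kcal/mol.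

Now the lengths of the two breaking bonds. The optimised reactant has C5-C1 measuring 1.55 Å at the reactant end of the path, and the optimised saddle point has C5-C1 measuring 1.86 Å at the transition state. The forecast of 2.12 Å for C5-C1 came out 0.26 Å too long. The carbon-oxygen bond shows C6-O3 measuring 1.46 Å at the reactant end of the path and then C6-O3 measuring 2.11 Å at the transition state. The forecast of 2.30 Å for C6-O3 came out 0.19 Å too long.

On how far each bond has come: the charges are IAO charges and the bond orders are of Wiberg's kind, in the IAO basis, at B3LYP-D3(BJ)/def2-SVP. The saddle point carries C5-C1 with a bond order of 0.54 at the transition state and C6-O3 with a bond order of 0.30. The ring bonds there show C5-C9 with a bond order of 1.20, C8-C6 with a bond order of 1.37 and C9-C8 with a bond order of 1.51. The departing fragment has O3-C1 with a bond order of 1.51. Along the path the bonds change in one stage, and along the path C6-O3 changes before C5-C1. C5-C1 has made 40% of its change in bond order at the transition state, and C6-O3 has made 67% of its change in bond order. The two breaking bonds have made 53% of their change in bond order on average. The blind forecast that the transition state would be early does not hold: the transition state is central.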